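`ON1C[NH:4][C:6](=[O:1])[CH:3]=[CH:5]1`

Start with the bonds, because you can read them straight off the drawing. N4-C5 forms and N4-C6 breaks. That is the whole of the bond making and bond breaking in this step, so N4 simply changes its carbon partner. Here is the reaction with the labels on: `ON1C[NH:4][C:6](=[O:1])[CH:3]=[CH:5]1>>ON1C[NH:4][CH:5]1[CH:3]=[C:6]=[O:1]`.

Look at the starting molecule, `[O:1]=[C:6]1[CH:3]=[CH:5]N(O)C[NH:4]1`. It is a six-membered ring in which N4 is attached to the carbonyl carbon C6, and C6 carries O1. C6 is joined to C3, and C3 to C5 by a double bond. What does the drawing do with these two carbon-carbon bonds? C5-C3 drops to a single bond. C6-C3 rises to a double bond. In the product, `[O:1]=[C:6]=[CH:3][CH:5]1[NH:4]CN1O`, C6 stands outside the ring, doubly bonded to both C3 and O1, while C5 now holds N4 in a four-membered ring.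

Which atoms take part at the saddle point? N4, C5, C3 and C6, and there the reacting atoms form a ring of four atoms.

You now have the step, but no height for it. How high is the barrier, and how much energy separates the two ends of the path? And when the level is changed while the structures are kept, how does each number respond? Before any energy, you need the convention: what follows is electronic energy at B3LYP-D3(BJ)/def2-SVP in the gas phase wherever nothing else is named, with each barrier counted from the minimum at the reactant end of the path.

At the geometry's own level, the search for the saddle point yields a 78.8 kcal/mol barrier in electronic energy above the minimum at the reactant end of the path at B3LYP-D3(BJ)/def2-SVP in the gas phase. From one end of the path to the other, you get a reaction energy of 49.7 kcal/mol in electronic energy between the minima at the two ends of the path at B3LYP-D3(BJ)/def2-SVP in the gas phase.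

Now take the level whose name stands closest to it. The single points supply a 78.8 kcal/mol barrier in electronic energy above the minimum at the reactant end of the path at B3LYP/def2-SVP//B3LYP-D3(BJ)/def2-SVP in the gas phase. How do the two barriers compare? Set against B3LYP-D3(BJ)/def2-SVP, B3LYP/def2-SVP//B3LYP-D3(BJ)/def2-SVP moves the barrier, counted from the minimum at the reactant end of the path, by 0.1 kcal/mol, which counts as about the same, both in electronic energy in the gas phase. Alongside it comes a reaction energy of 49.1 kcal/mol in electronic energy between the minima at the two ends of the path at B3LYP/def2-SVP//B3LYP-D3(BJ)/def2-SVP in the gas phase.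

Then the third level, which differs in both parts of its name. Here you find a 76.2 kcal/mol barrier in electronic energy above the minimum at the reactant end of the path at ωB97M-V/def2-TZVP//B3LYP-D3(BJ)/def2-SVP in the gas phase. For the two ends of the path, the result is a reaction energy of 43.7 kcal/mol in electronic energy between the minima at the two ends of the path at ωB97M-V/def2-TZVP//B3LYP-D3(BJ)/def2-SVP in the gas phase. And the shift of the barrier? Set against B3LYP-D3(BJ)/def2-SVP, ωB97M-V/def2-TZVP//B3LYP-D3(BJ)/def2-SVP lowers the barrier, counted from the minimum at the reactant end of the path, by 2.6 kcal/mol, both in electronic energy in the gas phase.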